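`CCC[C:9]#[N+:8][S-:1].C[C:2]#[C:7]C=O`

Notes to self on one step, kept to what the structures and the calculation say.

Two bonds have to be made: C9-C7 and S1-C2. Two bonds stay in place but lose their drawn triple form: C9-N8 and C7-C2 are each triple on the left and ring bonds on the right. The reaction as drawn:

`CCC[C:9]#[N+:8][S-:1].C[C:2]#[C:7]C=O>>CCC[c:9]1[n:8][s:1][c:2](C)[c:7]1C=O`

As drawn, from left to right, this step is a 1,3-dipolar cycloaddition of a nitrile sulfide to an alkyne.

Reading the partners atom by atom. In `CCC[C:9]#[N+:8][S-:1]` the propyl chain sits on C9, N8 stands in the middle with the formal plus charge, and S1 is the end atom with the formal minus charge. So the chain of three atoms has C9 and S1 as its two ends. In `C[C:2]#[C:7]C=O` the triple bond joins C2, which carries the methyl group, to C7, which carries the aldehyde group. Drawn this way, S1 ends up on the methyl-bearing carbon C2, and C9, with its propyl chain, ends up on the aldehyde-bearing carbon C7. The product as drawn holds a five-membered ring with sulfur and nitrogen as neighbours.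

Three things to settle for this step: the height of the climb, the place of the transition state, and the timing of C9-C7 against S1-C2.

Convention for these notes: the level is B3LYP-D3(BJ)/def2-SVP in the gas phase and the energies are given in electronic energy, unless something else is named; a barrier is counted from the complex of the two partners. Also, the bond orders are of Wiberg's kind, in the IAO basis and the charges are IAO charges.

The atoms to watch are C9 and C7, then S1 and C2. In the calculation, 3% into the stretch of the path in which the bonds change, the electronic energy at B3LYP-D3(BJ)/def2-SVP in the gas phase stands at 9.4 kcal/mol above the complex of the two partners; C9-C7 is 2.77 Å long (bond order 0.04), S1-C2 is 2.86 Å long (0.10).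

How high is the climb to the saddle point? The calculation gives a 14.4 kcal/mol barrier in electronic energy above the complex of the two partners at B3LYP-D3(BJ)/def2-SVP in the gas phase. Right beside it stands a 15.9 kcal/mol barrier in electronic energy above the complex of the two partners at ωB97M-V/def2-TZVP//B3LYP-D3(BJ)/def2-SVP in the gas phase.

Where does the transition state lie? The transition state lies at 31% of the stretch of the path in which the bonds change, and judged by how far the bond changes have come, the transition state is early.

Do C9-C7 and S1-C2 change together or one after the other? C9-C7 reaches half of its change at 55% of the stretch of the path in which the bonds change, and S1-C2 reaches half of its change at 54% of that stretch.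

How many stages does the path have? The path has a single stage.

Next, look again at C9 with C7 and at S1 with C2. On the computed path, 98% into the stretch of the path in which the bonds change, the electronic energy at B3LYP-D3(BJ)/def2-SVP in the gas phase stands at 53.8 kcal/mol below the complex of the two partners; C9-C7 is 1.50 Å long (bond order 1.14), S1-C2 is 1.84 Å long (1.13).

At 98% of that stretch the path is not yet at its end: the energy there lies 16.2 kcal/mol above the minimum at the product end of the path. The computed energy change comes out as a reaction energy of -70.0 kcal/mol in electronic energy between the minima at the two ends of the path at B3LYP-D3(BJ)/def2-SVP in the gas phase.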